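In `CC(C)(C)[C@H]1CS(=O)([C@H](S(=O)(=O)C1)c1cc(c[c:2]c1OC[CH:9]=[CH2:3])[N+]([O-])=O)=O>>c12OC[C@H:9]([c:2]2cc([N+](=O)[O-])cc1[C@H]1S(=O)(C[C@H](CS1(=O)=O)C(C)(C)C)=O)[CH2:3]`, the radical carbon C2 is a ring carbon of the arene, and the adjacent ring carbon bears the ether oxygen of the allyl group. That oxygen is joined through a methylene group to C9, which is double-bonded to the terminal carbon C3. The nitro group stands meta to C2. The other ring carbon next to the oxygen-bearing one carries a six-membered ring with two sulfonyl groups and a tert-butyl group. The drawing shows a closure of a five-membered ring by an aryl radical on an allyl group. C9-C2 forms and C3-C9 turns into a single bond, and the product carries its radical on C3.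

The forecaster reasoned that an aryl radical was very reactive and poorly stabilised. It expected an early transition state with a long forming bond. The forecaster judged that the radical orbital could reach C9 at a reasonable angle. The nitro group should make the radical somewhat more electrophilic, and that should slightly favour the attack on the alkene. Freezing the allyl rotors should add an entropy cost to the free-energy barrier.

How long are the two bonds at the top of the barrier? The alkene carbons show C3-C9 of length 1.32 Å at the reactant end of the path. The computation finds C9-C2 at 2.32 Å at the transition state and C3-C9 measuring 1.34 Å at the saddle point. The forecast of 2.30 Å for C9-C2 turned out 0.02 Å too short. The ring-closed structure has C9-C2 at 1.52 Å at the product end and C3-C9 measuring 1.49 Å at the path's product end.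

How high is the barrier? Behind both energies and geometries stands OrbMol v2 (a neural network potential). Gas-phase free energy (298 K and 1 atm, Grimme's treatment of low modes) is meant, measured from the path's first minimum. The step faces a 3.7 kcal/mol barrier. The blind guess of 6.0 kcal/mol for the barrier ended up 2.3 kcal/mol too high. The step as a whole carries a reaction energy of -33.4 kcal/mol, from start to end of the path. The path started from a single initial conformer. The potential approximates ωB97M-V in def2-TZVPD.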